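`C[Si](C)(C)C[CH2:6][C:8](=O)[CH:4]=[N+:7]=[N-:9]`

Bonds to track: C6-C4 has to form, while C6-C8 and C4-N7 have to break, all in this one drawn step: `C[Si](C)(C)C[CH2:6][C:8](=O)[CH:4]=[N+:7]=[N-:9]>>C[Si](C)(C)C[CH2:6][CH:4]=[C:8]=O.[N:7]#[N:9]`. The step drawn here, read from left to right, is a Wolff rearrangement.

The left side is a single open-chain molecule, `C[Si](C)(C)C[CH2:6][C:8](=O)[CH:4]=[N+:7]=[N-:9]`, an alpha-diazo ketone. C8 is its carbonyl carbon, bonded to the methylene carbon C6 and to the diazo carbon C4. C4 carries one hydrogen and the diazo unit, with N7 attached to C4 and N9 at the end of the chain. As drawn, N7 has the formal plus charge and N9 the formal minus charge. C6 carries a trimethylsilylmethyl group.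

The right side is two molecules. One is the ketene `C[Si](C)(C)C[CH2:6][CH:4]=[C:8]=O`, drawn with no formal charges. The other is dinitrogen, `[N:7]#[N:9]`, made up of N7 and N9. In the ketene, C6 is bonded to the carbon that held the diazo unit, and C8 has two double bonds, one to oxygen and one to C4. C8-C4 rises to a double bond. N7-N9 is drawn double in the diazo unit and triple in dinitrogen, and neither nitrogen has a bond to carbon on this side.

The two reaction energies told here are taken between the separate, relaxed molecules of the two sides, as the product side's energy less the reactant side's; throughout this class one molecule becomes two; the geometries, the harmonic frequencies and the energies all come from one level, B3LYP-D3(BJ)/def2-SVP in the gas phase; each species counts as an ideal gas at 1 atm, 298.15 K. This step's reaction energy is -20.8 kcal/mol in electronic energy and -34.2 kcal/mol in free energy: a correction of -13.4 kcal/mol. -11.4 kcal/mol is the entropy term by itself: splitting one molecule into two trades vibration for translation and rotation; the rest of the correction, -2.0 kcal/mol, is zero-point energy and thermal enthalpy. Taking every class together, over 8,144 computed steps in which one molecule becomes two, none larger than 24 non-hydrogen atoms, the corrections have their median at -15.1 kcal/mol; -17.1 kcal/mol to -13.3 kcal/mol holds four in five; a step of an unknown class can go by this: take 15.1 kcal/mol off its electronic reaction energy, give or take 2.0 kcal/mol. That margin comes from the steps counted, most of which lose a small molecule, and does not hold for every class: many steps that split a molecule take off about 18 kcal/mol. The 110 steps counted for this class have their median correction at -12.7 kcal/mol, and four in five of the corrections lie between -13.3 kcal/mol and -12.1 kcal/mol; this step's own correction lies under that range. To estimate the reaction energy in free energy of a further step of this class, take 12.7 kcal/mol off its electronic reaction energy and allow 0.6 kcal/mol, as far as that range reaches from the median; what the margin covers is the correction's spread, not the error of a reaction energy. Here the rule by the count of molecules yields -35.9 kcal/mol and the calculation -34.2 kcal/mol: a gap of 1.7 kcal/mol, inside that rule's margin of 2.0 kcal/mol. By the class's rule the estimate is -20.8 kcal/mol less 12.7 kcal/mol, or -33.5 kcal/mol: a gap of 0.7 kcal/mol to the computed -34.2 kcal/mol, outside that rule's margin of 0.6 kcal/mol; of the two the class's rule lands nearer. On the same geometries the more reliable ωB97M-V/def2-TZVP gives this step an electronic reaction energy of -33.4 kcal/mol.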